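Question: how high is the barrier, and what does the transition state look like, when `[CH2:6]=[NH+:5][O-:9]` and `C=[CH:7]C` combine to `C=C(C)ONC`?

The forecaster could see the drawn structures, the list of bonds that change, the level and the medium. It could see no energy, no length and no bond order. What the drawing shows is this. Partner A is `[CH2:6]=[NH+:5][O-:9]`, which bears N5, C6 and O9, and partner B is `C=[CH:7]C`, which bears H7 and C7. The hydrogen H7 leaves C7 and ends on C6, while O9 becomes attached to C7. In labels: C7-H7 breaks, C6-H7 forms, C7-O9 forms. The reacting atoms C7, H7, C6, N5 and O9 make up a ring of five atoms. The terminal methylene group of partner B stays doubly bonded to C7 on both sides of the arrow, and the formal charges on N5 and O9 are gone in the product.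

From these structures the forecaster reasoned toward the barrier along two lines. It reasoned that a vinylic bond between carbon and hydrogen is strong and that it would align poorly with the other partner inside a cyclic array. The forecaster argued that passing a hydrogen between two carbon atoms in so small a cycle should itself be costly. It also thought that partner A would give up its dipolar stabilisation, and that the new carbon-oxygen bond would pay back only part of that. The methyl group on C7 was expected to help somewhat, by stabilising a developing electron deficiency at that carbon. The forecaster concluded that the barrier should lie above those of ordinary pericyclic additions of the same partner.

On the geometry, the forecaster pictured the hydrogen roughly midway between the two carbon atoms, with its old bond to C7 expected to be stretched accordingly. The carbon-oxygen contact was expected to be still long, since the forecaster thought that oxygen would attach only as the hydrogen departs. With each bond partly made or partly undone, the forecaster judged that the transition state should be called central.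

Now the calculation, beginning with the geometry of the saddle point. For the breaking bond, the optimised structures have C7-H7 measuring 1.10 Å at the reactant end of the path and C7-H7 measuring 1.34 Å at the transition state. The forecast of 1.40 Å for C7-H7 came out 0.06 Å too long, which counts as a hit. The bond from oxygen to the same carbon comes next: the saddle point shows C7-O9 measuring 1.88 Å, and the path ends with C7-O9 measuring 1.37 Å at the product end of the path. On this distance, the blind forecast of 2.00 Å for C7-O9 at the transition state came out 0.12 Å too long, which counts as a hit. The hydrogen's new bond completes the ring, with C6-H7 measuring 1.45 Å.

How far has each bond come at that point? A convention is needed here: the bond orders are of Wiberg's kind, in the IAO basis, at B3LYP-D3(BJ)/def2-SVP. By that count the saddle point has a bond order of 0.52 for C7-H7 at the transition state, a bond order of 0.49 for C7-O9 and a bond order of 0.43 for C6-H7. Put as progress, the three forming and breaking bonds have made 45% of their change in bond order on average, and C6-H7, C7-O9 and C7-H7 are about equally far along at the transition state. As to the place of the saddle point on the path, the blind forecast that the transition state would be central holds: this is a central transition state.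

Last, the energy. For what follows, energies are given in electronic energy at ωB97M-V/def2-TZVP//B3LYP-D3(BJ)/def2-SVP in the gas phase, unless something else is named, and a barrier is counted from the complex of the two partners. The product side is reached with a reaction energy in electronic energy between the minima at the two ends of the path at ωB97M-V/def2-TZVP//B3LYP-D3(BJ)/def2-SVP in the gas phase that comes to -17.0 kcal/mol. The climb to the saddle point comes out as a barrier in electronic energy above the complex of the two partners at ωB97M-V/def2-TZVP//B3LYP-D3(BJ)/def2-SVP in the gas phase that comes to 52.9 kcal/mol. Regarding this height, the blind forecast of 46.0 kcal/mol for the barrier in electronic energy above the complex of the two partners at ωB97M-V/def2-TZVP//B3LYP-D3(BJ)/def2-SVP in the gas phase came out 6.9 kcal/mol too low.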